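Start with the drawing: `C[C:5](/C=[C:9](/C)[O:1]N)=[C:8](C)C>>C[C:5]1([C:8](C)(C)[O:1]N)C=[C:9]1C`. What sits on the reacting atoms? You find two methyl groups on C8, one methyl group on C5 and one on C9, and C9 also carries O1, whose other neighbour is the nitrogen of an amino group. Sorted by what happens to the bonds, this step stands with steps that start from one molecule, from a public data set, recomputed alike, in which likewise a carbon-carbon bond forms, a carbon-oxygen bond forms, a carbon-oxygen bond breaks and a carbon-carbon double bond becomes a single bond. The class takes in which changing bonds share an atom and leaves out all else in a structure; in size the members go up to 10 non-hydrogen atoms.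

What is the reactant, then? It is a conjugated diene: C8 is double-bonded to C5, C5 is joined to a carbon with one hydrogen and no label, and that carbon is double-bonded to C9. C8 and C9 are the two ends of this chain of four carbons, and O1 stands on the C9 end. Which bonds change? C9-O1 breaks, and O1 finds a new partner at the other end of the diene: C8-O1 forms. C9-C5 forms as well, across the unlabelled carbon that lies between those two atoms. C5-C8 drops to a single bond. What do the reacting atoms look like at the saddle point? C5, C8, O1 and C9 form a ring of four atoms there.

And what is new in the product? You now have a cyclopropene: a three-membered ring of C5, C9 and the unlabelled carbon, with a double bond from that carbon to C9. C5 is now a ring carbon bearing a methyl group and C8, and C8 bears two methyl groups and O1. C9, now free of oxygen, bears a methyl group beside its ring bonds.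

Both barriers are electronic energies in the gas phase, counted from the minimum at the reactant end of the path, on geometries from B3LYP-D3(BJ)/def2-SVP. This step's barrier reads 88.4 kcal/mol at B3LYP/def2-SVP and 87.1 kcal/mol at B3LYP-D3(BJ)/def2-SVP, a move by -1.3 kcal/mol. The 125 steps of its class computed alike show -0.6 kcal/mol in the median for that change, eight of ten between -1.5 kcal/mol and +0.1 kcal/mol: this step lies inside that span. Here the allowance outweighs the class's median move, -0.6 kcal/mol; what carries over to a next step computed alike is the barrier at B3LYP/def2-SVP plus the class's median, with an allowance of 0.9 kcal/mol, as an estimate of the barrier at B3LYP-D3(BJ)/def2-SVP: of the steps counted, eight of ten or more bear that out. Taken as it is, this step's barrier at B3LYP/def2-SVP misses the one at B3LYP-D3(BJ)/def2-SVP by 1.3 kcal/mol; with the median added it reads 87.8 kcal/mol and misses by 0.7 kcal/mol: within the allowance. This step is itself among the 125 steps counted.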